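I begin where the forecaster began, with the open chain `C/[C:9](O)=[C:2](/N)[C:1](=[O:4])O`. The forecaster pictured a four-atom chain, O4, C1, C2 and C9, folding up on itself. It reasoned that the carbonyl oxygen would reach for the enol carbon. To the forecaster this was an electrocyclic closure of four electrons.

I check that against the drawing. The labelled reaction is `C/[C:9](O)=[C:2](/N)[C:1](O)=[O:4]>>C[C:9]1(O)[O:4][C:1](O)=[C:2]1N`. C9-O4 forms. That closes a ring of four atoms. C2-C9 drops to a single bond. C1-C2 rises to a double bond. C1-O4 drops to a single bond. C9 carries a methyl group and a hydroxyl group, and in `CC1(O)OC(O)=C1N` it carries the ring oxygen too. No bond between heavy atoms is broken. Good. The bookkeeping is settled.

Now the height of the climb, as the forecaster saw it. The forecaster reasoned that opening such a ring would be the easy direction, so the closure should cost energy. It thought that the amino group on C2 and the hydroxyl group on C9 could help the attack somewhat. The forecaster judged that the cost of the small ring, the loss of the carbonyl and the twisting of a conrotatory closure would outweigh that help. From this it expected a large barrier.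

Next the place of the saddle point. The forecaster argued that the cost should build up toward the end of the closure. It therefore expected a transition state that would look like the ring, with C9-O4 already contracted but not yet expected at a normal single-bond length.

That is the forecast. I move on to the calculation. I start with geometry. The calculation gives C9-O4 measuring 1.94 Å at the transition state, against C9-O4 measuring 1.54 Å at the product end of the path. The saddle point has a single imaginary frequency of 276i cm-1.

How far along is the new bond? I need a convention: by bond order is meant the Wiberg bond order in the IAO basis, by charge the IAO charge. The calculation gives a bond order of 0.43 for C9-O4 at the transition state, and C9-O4 stands at 53% of its change in bond order. Around the ring it finds a bond order of 1.01 for C2-C9, a bond order of 1.44 for C1-C2 and a bond order of 1.25 for C1-O4. On the course of the path, along the path the bonds change in one stage.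

The charges come next. The calculation puts 0.29 e on C9 at the reactant end of the path and -0.49 e on O4. At the saddle point it puts 0.42 e on C9 at the transition state and -0.53 e on O4.

Now I need energies. A word on convention: what follows is electronic energy at B3LYP-D3(BJ)/def2-SVP in the gas phase wherever nothing else is named, with each barrier counted from the minimum at the reactant end of the path. The calculation gives a barrier of 55.9 kcal/mol in electronic energy above the minimum at the reactant end of the path at B3LYP-D3(BJ)/def2-SVP in the gas phase. For the step as a whole it gives a reaction energy of 51.0 kcal/mol in electronic energy between the minima at the two ends of the path at B3LYP-D3(BJ)/def2-SVP in the gas phase.

I take the guesses one at a time. On the length of the new bond: the blind forecast of 1.95 Å for C9-O4 at the transition state came out 0.01 Å too long, which counts as a hit. On the place of the saddle point: the blind forecast that the transition state would be late does not hold: the saddle point is central. On the height of the climb: the blind forecast of 38.0 kcal/mol for the barrier in electronic energy above the minimum at the reactant end of the path at B3LYP-D3(BJ)/def2-SVP in the gas phase came out 17.9 kcal/mol too low.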